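How much does the barrier of this step depend on the kind of calculation, and what do I allow for on a next step of its kind?

Good question, and the place to begin is the drawing, with the groups that sit on and next to the reacting atoms: `CO[CH:2]=[C:5]=O.COC(=O)OC[CH:3]=[O:8]>>COC(=O)OC[C@@H:3]1[C@@H:2](OC)[C:5](=O)[O:8]1`. As drawn, from left to right, this step is a [2+2] cycloaddition of a ketene with a carbonyl compound to a beta-lactone.

Take the ketene first, `CO[CH:2]=[C:5]=O`. C2 carries a methoxy group, bound through its oxygen, and one hydrogen, and it is double-bonded to C5. C5 carries no hydrogen: besides C2, its one partner is an oxygen atom, joined by a second double bond.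

Now the other molecule, `COC(=O)OC[CH:3]=[O:8]`, which is an aldehyde. C3 bears one hydrogen and is double-bonded to O8. Next to C3 stands a methylene group, and that methylene is tied through an oxygen atom to a methyl carbonate group. None of the carbonate atoms carries a label: on this side the reacting atoms are C3 and O8.

What has to change between these atoms? Two bonds form. The new bond C2-C3 joins the carbon with the methoxy group to the aldehyde carbon. The new bond C5-O8 joins the carbonyl carbon of the ketene to the aldehyde oxygen. In the same step, C2-C5 drops to a single bond and C3-O8 drops to a single bond.

The product, `COC(=O)OC[C@@H:3]1[C@@H:2](OC)[C:5](=O)[O:8]1`, holds a new four-membered ring of C2, C3, O8 and C5. C5 now bears its carbonyl oxygen inside that ring's lactone, and C2 and C3 are stereocentres, each with its hydrogen, C2 with the methoxy group and C3 with the methylene arm.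

Barriers from the separated molecules, in electronic energy, in the gas phase, on geometries optimised at B3LYP-D3(BJ)/def2-SVP. At B3LYP-D3(BJ)/def2-SVP this step's barrier is 7.4 kcal/mol, at B3LYP-D3(BJ)/def2-TZVP 10.9 kcal/mol: a move by +3.5 kcal/mol. That move has a median of +3.0 kcal/mol in its class (357 steps computed alike) and runs from +2.2 kcal/mol to +4.1 kcal/mol in eight of ten: this step lies inside that span. Add the class's median to a barrier at B3LYP-D3(BJ)/def2-SVP: in eight of ten or more of these steps the sum lay within 1.1 kcal/mol of the barrier at B3LYP-D3(BJ)/def2-TZVP; on a next step of the class allow for as much. On this step itself 7.4 kcal/mol with the median added gives 10.4 kcal/mol, 0.5 kcal/mol from the 10.9 kcal/mol at B3LYP-D3(BJ)/def2-TZVP: within that allowance.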